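I begin with the drawing. Two molecules lie on the page: `C[N:9]=[N+:5]=[N-:8]` and `CC(C)[C:7]1=[CH:6]CCC1`. In the azide, N9 carries the methyl group, N8 stands bare at the end of the chain, and N5 sits between them. In the alkene, C6 and C7 share the double bond of a five-membered ring. C7 carries the isopropyl group and a ring carbon. C6 carries one hydrogen and a ring carbon.

Each end of the azide chain can reach each end of the double bond, so I have a fork. I write out one branch: `C[N:9]=[N+:5]=[N-:8].CC(C)[C:7]1=[CH:6]CCC1>>CC(C)[C@@:7]12CCC[C@@H:6]1[N:8]=[N:5][N:9]2C`. Here N9-C7 and N8-C6 form, and I call this the isopropyl-bearing carbon at substituted nitrogen path. The other branch ends in `CC(C)[C@@:7]12CCC[C@@H:6]1[N:9](C)[N:5]=[N:8]2`. There N9-C6 and N8-C7 form, and I call this the isopropyl-bearing carbon at terminal nitrogen path. On both branches C6-C7 drops to a single bond, and so does N9-N5. On both, the reacting atoms form a ring of five atoms at the transition state. The methyl-bearing nitrogen is what moves: it lands on C7 in one product and on C6 in the other.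

Which branch should have the lower barrier? The forecaster reasoned that the bond to C7 would be the sensitive one at a quaternary carbon in the making. It thought that N9 at C7 would press the methyl group against the isopropyl group. It pictured the methyl group over the less encumbered C6 once N8 went to C7. It reasoned that N8 would bond comfortably to the carbon better able to carry positive character. The forecaster expected that the isopropyl-bearing carbon at terminal nitrogen path would have the lower barrier. It guessed a size for the gap as well.

Energies are given in electronic energy at ωB97M-V/def2-TZVP//B3LYP-D3(BJ)/def2-SVP in the gas phase and a barrier is counted from the separated molecules, unless something else is named. On the direction of the gap, the blind forecast that the isopropyl-bearing carbon at terminal nitrogen path would have the lower barrier does not hold: the barrier in electronic energy above the separated molecules at ωB97M-V/def2-TZVP//B3LYP-D3(BJ)/def2-SVP in the gas phase on the isopropyl-bearing carbon at substituted nitrogen path, 18.3 kcal/mol, is lower than that on the isopropyl-bearing carbon at terminal nitrogen path, 19.8 kcal/mol. The blind forecast of 2.0 kcal/mol for the gap by which the isopropyl-bearing carbon at terminal nitrogen path would lie below the other, both barriers taken in electronic energy above the separated molecules at ωB97M-V/def2-TZVP//B3LYP-D3(BJ)/def2-SVP in the gas phase, came out 3.5 kcal/mol too large. Set side by side, the barrier in electronic energy above the separated molecules at ωB97M-V/def2-TZVP//B3LYP-D3(BJ)/def2-SVP in the gas phase of the isopropyl-bearing carbon at terminal nitrogen path lies 1.5 kcal/mol above that of the isopropyl-bearing carbon at substituted nitrogen path. The isopropyl-bearing carbon at substituted nitrogen path is favoured over the isopropyl-bearing carbon at terminal nitrogen path, of the paths computed.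

I note that and move to the geometry. What do the two saddle points look like? I take the forming bonds path by path. N8-C6 at the transition state of the isopropyl-bearing carbon at substituted nitrogen path, 2.13 Å, is shorter than N9-C7, 2.22 Å. I turn to the other path: N9-C6 at the transition state of the isopropyl-bearing carbon at terminal nitrogen path, 2.19 Å, and N8-C7, 2.21 Å, are about the same.

Next I want the electrons. For the numbers ahead, the charges are IAO charges and the bond orders are of Wiberg's kind, in the IAO basis, at B3LYP-D3(BJ)/def2-SVP. The transition state is early in both paths. I start with the azide ends. The two paths are about the same in the charge on N9 and the charge on N8, all at the transition state.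

The alkene carbons are where I look next. I read a charge of 0.05 e on C7 at the transition state of the isopropyl-bearing carbon at substituted nitrogen path and a charge of -0.15 e on C6. On the rival saddle point I read a charge of 0.00 e on C7 at the transition state of the isopropyl-bearing carbon at terminal nitrogen path and a charge of -0.11 e on C6.

Now I look past the saddle points to the two products. The reaction energy in electronic energy between the separate, relaxed molecules of the two sides at ωB97M-V/def2-TZVP//B3LYP-D3(BJ)/def2-SVP in the gas phase on the isopropyl-bearing carbon at substituted nitrogen path, -33.6 kcal/mol, is higher than that on the isopropyl-bearing carbon at terminal nitrogen path, -35.5 kcal/mol.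

I take one last look at the barriers, now at the level of the geometry. The barrier in electronic energy above the separated molecules at B3LYP-D3(BJ)/def2-SVP in the gas phase on the isopropyl-bearing carbon at terminal nitrogen path, 13.3 kcal/mol, is higher than that on the isopropyl-bearing carbon at substituted nitrogen path, 11.9 kcal/mol.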